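I start from the drawing: `CC(=O)[C:7]#[N+:3][S-:8].CCN(C)[C:5]#[N:4]>>CCN(C)[c:5]1[s:8][n:3][c:7](C(C)=O)[n:4]1`. I take the left partner. An acetyl group sits on C7. Its carbonyl carbon is bonded straight to C7. C7 is triply bonded to N3. N3 carries the positive formal charge. S8 is bonded to N3 and carries the negative formal charge. So this partner is a chain of three atoms, C7, N3 and S8, with the acetyl group at the carbon end. Now the right partner. C5 carries an amino nitrogen, and that nitrogen bears one ethyl and one methyl group. C5 is triply bonded to N4. N4 bears no other atom. C5 and N4 make up the cyano group.

The step drawn here, read from left to right, is a 1,3-dipolar cycloaddition of a nitrile sulfide to a nitrile.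

Two bonds must form. I read them off the labels. C7 goes to N4: C7-N4 forms. S8 goes to C5: S8-C5 forms. The partners are then joined at both ends. The product holds a five-membered ring. I walk around it: C5, S8, N3, C7, N4, and back to C5. The acetyl group stays on C7. The amino nitrogen stays on C5. C7-N3 is drawn triple on the left and is a ring bond on the right. N4-C5 is drawn triple on the left and is a ring bond on the right. The formal charges on N3 and S8 are gone on the right.

I fix my terms now. Energies are given in electronic energy at B3LYP-D3(BJ)/def2-SVP in the gas phase, unless something else is named, and a barrier is counted from the complex of the two partners. Bond orders are Wiberg bond orders in the IAO basis.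

Now the open points, one at a time. Where does the transition state lie? The transition state comes at 25% of the stretch of the path in which the bonds change. I look at C7-N4 and S8-C5 now, and at 25% of the stretch of the path in which the bonds change the electronic energy at B3LYP-D3(BJ)/def2-SVP in the gas phase is 11.9 kcal/mol above the complex of the two partners, with C7-N4 at 2.02 Å (bond order 0.31), S8-C5 at 2.90 Å (0.16).

How high is the barrier? The calculation gives an 11.9 kcal/mol barrier in electronic energy above the complex of the two partners at B3LYP-D3(BJ)/def2-SVP in the gas phase, with a 14.3 kcal/mol barrier in electronic energy above the complex of the two partners at ωB97M-V/def2-TZVP//B3LYP-D3(BJ)/def2-SVP in the gas phase beside it.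

How far have the two forming bonds come at the transition state? The two forming bonds have made 20% of their change in bond order at the transition state, on average: by that measure (under 40% early, over 60% late) it is early; where it lies on the way, in per cent of the stretch, is another measure. I take that and move on. The path has a single stage.

I stay with C7-N4 and S8-C5 and go on along the path, where at 97% of the stretch of the path in which the bonds change the electronic energy at B3LYP-D3(BJ)/def2-SVP in the gas phase is 41.2 kcal/mol below the complex of the two partners, with C7-N4 at 1.38 Å (bond order 1.21), S8-C5 at 1.93 Å (0.97). The point at 97% of that stretch is not the path's end: its energy stands 9.1 kcal/mol above the minimum at the product end of the path. The step comes with a reaction energy of -50.3 kcal/mol in electronic energy between the minima at the two ends of the path at B3LYP-D3(BJ)/def2-SVP in the gas phase.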